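Which bonds have to be made and broken when `C[N:6]=[N+:3]=[N-:4].CC(=O)O[C:5]1=[CH:9]CCC1>>CC(=O)O[C@:5]12CCC[C@H:9]1[N:6](C)[N:3]=[N:4]2` runs from left to right?

As drawn, from left to right, this step is a 1,3-dipolar cycloaddition of an azide to an alkene.

Start with the list of changes. Two bonds form, N6-C9 and N4-C5, and each of them joins one molecule to the other. Two further bonds change as drawn: N6-N3 drops to a single bond, and C9-C5 drops to a single bond. N3-N4 is drawn as a double bond on both sides of the arrow. No atom or group leaves either molecule: every atom on the left stands again on the right.

Now the two molecules. The azide is methyl azide, `C[N:6]=[N+:3]=[N-:4]`, a chain of three nitrogens. N6 carries the methyl group, N3 stands in the middle with a formal positive charge, and N4 stands at the free end with a formal negative charge. The alkene is `CC(=O)O[C:5]1=[CH:9]CCC1`, a cyclopentene, with a carbocycle of five atoms and its double bond between C5 and C9. C5 carries the oxygen of an acetate ester group and has no hydrogen, C9 carries one hydrogen, and the other three ring atoms are methylene groups. The two alkene carbons therefore differ as drawn: N6, with its methyl group, attaches to the carbon bearing hydrogen, and N4 attaches to the carbon bearing oxygen. At the saddle point the reacting atoms form a ring of five atoms.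

What is new in the product, `CC(=O)O[C@:5]12CCC[C@H:9]1[N:6](C)[N:3]=[N:4]2`, is a ring of N6, N3, N4, C5 and C9, which shares the carbons C5 and C9 with the carbocycle. C5 now bears N4 beside the ester oxygen, C9 bears N6 beside its hydrogen, and both are drawn as stereocentres.

In this class two molecules meet at the saddle point; level, geometries and harmonic frequencies: B3LYP-D3(BJ)/def2-SVP, gas phase; both barriers count from the separated molecules.

Zero-point energy is what a molecule's vibrations keep at absolute zero; a barrier takes in its change from starting point to saddle point.

In electronic energy 11.3 kcal/mol, with zero-point energy 12.4 kcal/mol: this reaction's correction comes to +1.1 kcal/mol.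

In the 470 reactions counted for this class the median correction is +1.1 kcal/mol, four in five from +0.9 kcal/mol to +1.4 kcal/mol.

Adding 1.1 kcal/mol to the electronic barrier of each of these reactions gave the one with zero-point energy to within 0.3 kcal/mol in at least four cases in five: the margin to keep.

Here: 12.4 kcal/mol by the sum, 12.4 kcal/mol by the calculation: 0.0 kcal/mol apart, inside the margin.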